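`CCC(=O)[C@@H:7]([CH:8]=[CH2:2])[O:6][C:5]#[N:3]`

I start with the bonds. N3-C2 forms. O6-C7 breaks. Those are the two bonds that matter in `CCC(=O)[C@@H:7]([CH:8]=[CH2:2])[O:6][C:5]#[N:3]>>CCC(=O)/[CH:7]=[CH:8]/[CH2:2][N:3]=[C:5]=[O:6]`.

The others adjust around them. C7-C8 rises to a double bond. C8-C2 drops to a single bond. N3-C5 drops to a double bond. C5-O6 rises to a double bond. The cyanate group hangs on C7 through O6, and the group ends up on C2, bound through N3. The ethyl ketone on C7 stays as it is drawn.

I count the reacting atoms: C2, C8, C7, O6, C5, N3. At the saddle point they form a ring of six atoms, with the ketone's carbonyl group s-cis to the forming C7-C8 double bond. The saddle point and the minima on both sides were optimised at B3LYP-D3(BJ)/def2-SVP in the gas phase. Each of the two further levels is a single point on those geometries.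

Now I need an energy, and I fix the convention: unless something else is named, an energy here is an electronic energy at B3LYP-D3(BJ)/def2-SVP in the gas phase, and a barrier is counted from the reactant at its lowest located minimum.

How high is the barrier at the geometry's own level? What do the two further levels give for it? Which way does each shift go, and by how much?

I take the barriers in order of the levels. For this saddle point the calculation gives a 12.3 kcal/mol barrier in electronic energy above the reactant at its lowest located minimum at B3LYP-D3(BJ)/def2-SVP in the gas phase. Keeping the method and enlarging the basis set, I get a 10.7 kcal/mol barrier in electronic energy above the reactant at its lowest located minimum at B3LYP-D3(BJ)/def2-TZVP//B3LYP-D3(BJ)/def2-SVP in the gas phase. The third level yields a 16.9 kcal/mol barrier in electronic energy above the reactant at its lowest located minimum at ωB97X-D/6-311+G(d,p)//B3LYP-D3(BJ)/def2-SVP in the gas phase.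

Next the reaction energies, same order. The step has a -36.0 kcal/mol reaction energy in electronic energy between the separate, relaxed molecules of the two sides at B3LYP-D3(BJ)/def2-SVP in the gas phase. Then comes a -33.9 kcal/mol reaction energy in electronic energy between the separate, relaxed molecules of the two sides at B3LYP-D3(BJ)/def2-TZVP//B3LYP-D3(BJ)/def2-SVP in the gas phase. The third entry is a -34.3 kcal/mol reaction energy in electronic energy between the separate, relaxed molecules of the two sides at ωB97X-D/6-311+G(d,p)//B3LYP-D3(BJ)/def2-SVP in the gas phase.

Now the shifts against the geometry's own level. In electronic energy in the gas phase, the change from B3LYP-D3(BJ)/def2-SVP to B3LYP-D3(BJ)/def2-TZVP//B3LYP-D3(BJ)/def2-SVP lowers the barrier, counted from the reactant at its lowest located minimum, by 1.5 kcal/mol. In electronic energy in the gas phase, the change from B3LYP-D3(BJ)/def2-SVP to ωB97X-D/6-311+G(d,p)//B3LYP-D3(BJ)/def2-SVP raises the barrier, counted from the reactant at its lowest located minimum, by 4.7 kcal/mol.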